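A: Start with the ring in which the bonds change: at the saddle point the reacting atoms form a ring of four atoms. The whole step is `C=C(/[C:4](C)=[CH:3]\O)[NH:8]C>>C=C1[C-:4](C)[C@@H:3](O)[N@@H+:8]1C`.
B: Which atoms of the open chain meet?
A: In `C=C(/[C:4](C)=[CH:3]\O)[NH:8]C` the nitrogen N8 carries a methyl group and a hydrogen. C3 is the end of the chain that bears the hydroxyl group, and it is drawn with a double bond to C4. The bond N8-C3 forms.
B: And what becomes of C4-C3 in the drawing?
A: C4-C3 drops to a single bond. In `C=C1[C-:4](C)[C@@H:3](O)[N@@H+:8]1C` N8 carries a formal positive charge, and C4 carries a formal negative charge. The methylene group outside the ring is drawn unchanged.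
B: So neutral material goes to a structure with two formal charges. How high is the climb, and how does the number move when the level of theory changes?
A: A convention comes before any energy: unless something else is named, an energy here is an electronic energy at B3LYP-D3(BJ)/def2-SVP in the gas phase, and a barrier is counted from the minimum at the reactant end of the path. The saddle point and the minima on both sides were optimised there, and every other level is a single point on those geometries.
B: Then begin with the level of the geometries.
A: For this ring closure the calculation gives a 63.6 kcal/mol barrier in electronic energy above the minimum at the reactant end of the path at B3LYP-D3(BJ)/def2-SVP in the gas phase.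
B: And where does the product end lie?
A: The calculation gives a reaction energy of 54.3 kcal/mol in electronic energy between the minima at the two ends of the path at B3LYP-D3(BJ)/def2-SVP in the gas phase.
B: Now the second functional, with its own basis set.
A: There the calculation gives a 63.9 kcal/mol barrier in electronic energy above the minimum at the reactant end of the path at M06-2X/def2-TZVP//B3LYP-D3(BJ)/def2-SVP in the gas phase. As for the shift, going from B3LYP-D3(BJ)/def2-SVP to M06-2X/def2-TZVP//B3LYP-D3(BJ)/def2-SVP, in electronic energy in the gas phase, moves the barrier, counted from the minimum at the reactant end of the path, by 0.3 kcal/mol, which counts as about the same.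
B: Its reaction energy?
A: The calculation gives a reaction energy of 51.3 kcal/mol in electronic energy between the minima at the two ends of the path at M06-2X/def2-TZVP//B3LYP-D3(BJ)/def2-SVP in the gas phase.
B: And the third functional?
A: For the climb the calculation gives a 62.0 kcal/mol barrier in electronic energy above the minimum at the reactant end of the path at ωB97M-V/def2-TZVP//B3LYP-D3(BJ)/def2-SVP in the gas phase. Beside it stands a reaction energy of 50.4 kcal/mol in electronic energy between the minima at the two ends of the path at ωB97M-V/def2-TZVP//B3LYP-D3(BJ)/def2-SVP in the gas phase.
B: What is the shift of the barrier against the level of the geometries?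
A: By the calculation, going from B3LYP-D3(BJ)/def2-SVP to ωB97M-V/def2-TZVP//B3LYP-D3(BJ)/def2-SVP, in electronic energy in the gas phase, lowers the barrier, counted from the minimum at the reactant end of the path, by 1.5 kcal/mol.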